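Two bonds have to be made in `FC(F)[C:1]#[N+:7][N-:3]c1ccccc1.C1C[C:9](=[O:8])C1>>FC(F)[C:1]1=[N:7][N:3](c2ccccc2)[C:9]2(CCC2)[O:8]1`: C1-O8 and N3-C9. The drawing marks none as cut outright, yet O8-C9 drops to a single bond, and C1-N7, drawn triple on the left, stands double on the right. The step drawn here, read from left to right, is a 1,3-dipolar cycloaddition of a nitrile imine to a carbonyl group. C1 carries the difluoromethyl group, N3 carries the phenyl ring, and C9 is the carbonyl carbon of the cyclobutanone; it stays in its four-membered ring and ends as the carbon shared by both rings of the product.

What has to be known before anything is said about this step? First, where the structures come from. The saddle point and the minima on both sides were optimised at B3LYP-D3(BJ)/def2-SVP, and at that saddle point the reacting atoms form a ring of five atoms. Every other level named here is a single point on those geometries. Second, how high does the saddle point stand, and how far apart do the two sides lie? Third, how far do those two numbers differ from level to level?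

The setting, unless another is named: electronic energy, B3LYP-D3(BJ)/def2-SVP, the gas phase, with a barrier measured from the separated molecules. The level of the geometries itself gives a barrier of 4.7 kcal/mol in electronic energy above the separated molecules at B3LYP-D3(BJ)/def2-SVP in the gas phase. For the step as a whole it gives a -50.1 kcal/mol reaction energy in electronic energy between the separate, relaxed molecules of the two sides at B3LYP-D3(BJ)/def2-SVP in the gas phase.

What becomes of these numbers with ωB97X-D/def2-SVP, on the geometries already in hand? This single point delivers a barrier of 6.9 kcal/mol in electronic energy above the separated molecules at ωB97X-D/def2-SVP//B3LYP-D3(BJ)/def2-SVP in the gas phase. For the step as a whole it returns a -58.6 kcal/mol reaction energy in electronic energy between the separate, relaxed molecules of the two sides at ωB97X-D/def2-SVP//B3LYP-D3(BJ)/def2-SVP in the gas phase. With B3LYP-D3(BJ)/def2-SVP as the reference, ωB97X-D/def2-SVP//B3LYP-D3(BJ)/def2-SVP gives a barrier, counted from the separated molecules, that is 2.2 kcal/mol higher, in electronic energy in the gas phase.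

Two levels remain, one functional on two basis sets, and each faces the same questions. What does M06-2X/6-311+G(d,p) report? The calculation arrives at a barrier of 8.6 kcal/mol in electronic energy above the separated molecules at M06-2X/6-311+G(d,p)//B3LYP-D3(BJ)/def2-SVP in the gas phase. Across the step stands a -54.6 kcal/mol reaction energy in electronic energy between the separate, relaxed molecules of the two sides at M06-2X/6-311+G(d,p)//B3LYP-D3(BJ)/def2-SVP in the gas phase. With B3LYP-D3(BJ)/def2-SVP as the reference, M06-2X/6-311+G(d,p)//B3LYP-D3(BJ)/def2-SVP gives a barrier, counted from the separated molecules, that is 3.9 kcal/mol higher, in electronic energy in the gas phase.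

And what of M06-2X/def2-TZVP, the last level to ask? This single point yields a barrier of 10.7 kcal/mol in electronic energy above the separated molecules at M06-2X/def2-TZVP//B3LYP-D3(BJ)/def2-SVP in the gas phase. For the whole step it brings a -53.3 kcal/mol reaction energy in electronic energy between the separate, relaxed molecules of the two sides at M06-2X/def2-TZVP//B3LYP-D3(BJ)/def2-SVP in the gas phase. With B3LYP-D3(BJ)/def2-SVP as the reference, M06-2X/def2-TZVP//B3LYP-D3(BJ)/def2-SVP gives a barrier, counted from the separated molecules, that is 6.0 kcal/mol higher, in electronic energy in the gas phase.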